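What shape does the transition state of this step take, and how high does it stand? The case under discussion is drawn as `C=C1[C@@H]([OH:6])C[C@H]2[C@@H]3CC[C@H](C)[C@]12CC3(C)C.CN(C)c1cc[n+:4]([C:2](C)=O)cc1.CC(C)C(=O)[O-:1]>>C=C1[C@@H]([O:6][C:2](C)=O)C[C@H]2[C@@H]3CC[C@H](C)[C@]12CC3(C)C.CC(C)C(=O)[OH:1].CN(C)c1cc[n:4]cc1`. What happens here is an acyl transfer from an acyl pyridinium ion to an alcohol, with a carboxylate taking the proton.

Read from the structures, the substrate is a secondary alcohol: O6 carries H6 and stands on a ring carbon that neighbours the ring carbon bearing the exocyclic methylene group. In the acetyl dimethylaminopyridinium, the acetyl carbon C2 bears a methyl group and a carbonyl oxygen and is bonded to the ring nitrogen N4. N4 carries the formal positive charge, and a dimethylamino group stands on the ring carbon opposite it. The isobutyrate carries the formal negative charge on O1. The two sides of the drawing differ at C2 and at H6. At C2, O6-C2 forms and C2-N4 breaks. At H6, H6-O1 forms and O6-H6 breaks.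

Two questions arise for the transition state. How close has O6 come to C2, and how much of the link to N4 remains? And where does H6 stand between O6 and O1?

For the bonds that break, the computation returns C2-N4 at 1.46 Å at the path's reactant end and an O6-H6 distance of 1.00 Å at the reactant end. The computed geometry between the two sides has O6-C2 of length 2.01 Å and H6-O1 at 1.10 Å and C2-N4 at 1.52 Å and O6-H6 at 1.34 Å at the saddle point. For the new bonds, the optimised structures have O6-C2 of length 1.37 Å at the end of the path and an H6-O1 distance of 0.97 Å at the path's end.

How much bonding does each contact carry in that geometry? The bond orders are Wiberg values, by GFN2-xTB. Around C2, the computation returns O6-C2 with a bond order of 0.31 in the transition structure and C2-N4 with a bond order of 0.84. Around H6, the computed values are O6-H6 with a bond order of 0.26 and H6-O1 with a bond order of 0.58.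

What, then, does this arrangement cost? OrbMol v2 (a neural network potential) yielded both geometries and energies. The potential stands in for ωB97M-V with def2-TZVPD. A small network trained on like steps at the potential's target DFT level corrected the electronic energies. Gas-phase electronic energy is meant, measured from the minimum on the reactant side; in that minimum the molecules form one complex. The step has an 8.7 kcal/mol barrier. And where do the products lie? The step comes out with an energy change of -15.9 kcal/mol from the first minimum to the last, the products lying together as one complex. The start is one located arrangement of the partners, in one conformer, which need not be the lowest. Zero-point energy is missing from the electronic energies, and a hydrogen moves in this step. The path ends with the pyridine off the carbon, and a shallow adduct in between cannot be ruled out at the reference level.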